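`O=C[C:3](/[CH:8]=[CH:2]\[CH:5]=[CH2:6])=[O:1]`

A formyl group and a carbonyl oxygen, O1, sit on C3 in `O=C[C:3](/[CH:8]=[CH:2]\[CH:5]=[CH2:6])=[O:1]>>O=C[C:3]1=[CH:8][CH:2]=[CH:5][CH2:6][O:1]1`. The step drawn here, read from left to right, is a 6 pi electrocyclic ring closure.

What does the open chain hold? The reactant `[CH2:6]=[CH:5]/[CH:2]=[CH:8]\[C:3](=[O:1])C=O` has six reacting atoms in a row: O1, C3, C8, C2, C5 and C6. O1 is double-bonded to C3, the ketone carbon, and the formyl carbon is bonded directly to C3, so the two carbonyl groups are neighbours. C8 and C2 share a carbon-carbon double bond, drawn cis, with C3 and C5 on the same side of it. C5 and C6 share a second carbon-carbon double bond, and C6 is a bare methylene end with two hydrogens.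

What else sits on the reacting atoms? C8, C2 and C5 each bear one hydrogen. The formyl group is therefore the one substituent on the chain, and its carbon-oxygen double bond stands unchanged on both sides of the arrow.

Which bonds change? C6-O1 forms, joining the methylene end to the carbonyl oxygen, and this is the one new bond. No bond breaks outright. C3-O1 drops to a single bond. C8-C3 rises to a double bond. C2-C8 drops to a single bond. C5-C2 rises to a double bond. C6-C5 drops to a single bond.

What is new in the product? The structure `O=C[C:3]1=[CH:8][CH:2]=[CH:5][CH2:6][O:1]1` holds a six-membered ring with one oxygen in it. C6 is now a ring methylene bonded to O1, and C3 bears the ring oxygen and the formyl group.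

Gas phase, electronic energies, barriers from the reactant at its lowest located minimum; the geometries come from B3LYP-D3(BJ)/def2-SVP. -0.1 kcal/mol: by so much this step's barrier moves from B3LYP-D3(BJ)/def2-SVP, 19.2 kcal/mol, to B3LYP-D3(BJ)/def2-TZVP, 19.1 kcal/mol. Its class, 171 steps computed alike, has a median of +0.6 kcal/mol for that change, with eight of ten from +0.1 kcal/mol to +1.0 kcal/mol: this step lies under the lower end of that span. Add the class's median to a barrier at B3LYP-D3(BJ)/def2-SVP: in eight of ten or more of these steps the sum lay within 0.5 kcal/mol of the barrier at B3LYP-D3(BJ)/def2-TZVP; on a next step of the class allow for as much. Held against this step: the sum, 19.8 kcal/mol, lies 0.7 kcal/mol from the barrier at B3LYP-D3(BJ)/def2-TZVP, 19.1 kcal/mol: outside the allowance.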